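Start with the groups on the reacting atoms in `C[C:6]#[N+:8][CH-:2]/[C:7](C)=[N:4]/c1ccccc1F>>C[c:6]1[n:8][cH:2][c:7](C)[n:4]1-c1ccccc1F`.

The step drawn here, read from left to right, is a ring closure of a C-imidoyl nitrile ylide to an imidazole.

On the left is one open chain whose backbone runs C6, N8, C2, C7, N4. At one end sits C6, with a methyl group on it; at the other sits N4, which carries an ortho-fluorophenyl group. In between, C2 bears one hydrogen and C7 a second methyl group. N8 has the formal plus charge and C2 the formal minus charge, and the molecule is neutral overall. On the right is again one neutral molecule, an imidazole, with the same atoms as the chain and with no formal charges. Its ring is five-membered. The new bond is C6-N4, which joins the two ends of the chain and closes the ring. As drawn, no bond breaks; the others change only in order. With the ring drawn in alternating single and double bonds, C6-N8 is a triple bond in the chain and a double bond in the ring. C2-C7 rises to a double bond. C7-N4 drops to a single bond. The fluorophenyl group is now on a ring nitrogen, and both methyl groups are on ring carbons bonded to that nitrogen.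

Throughout this class one molecule becomes another; both reaction energies are taken between the reactant and the product, each at its lowest located minimum, the reactant side's energy being taken off the product side's; a single level serves throughout, B3LYP-D3(BJ)/def2-SVP in the gas phase, for geometries and harmonic frequencies too; free energies are for ideal gases at 298.15 K, each species at 1 atm.

The electronic reaction energy of this step, -55.5 kcal/mol, becomes -51.0 kcal/mol in free energy: the correction amounts to +4.5 kcal/mol.

The correction splits into +1.9 kcal/mol from zero-point energy and thermal enthalpy and +2.6 kcal/mol from the entropy term.

Class aside, over 14,077 computed steps in which one molecule becomes another, none larger than 26 non-hydrogen atoms, the correction has a median of 0.0 kcal/mol, and four in five lie between -1.7 kcal/mol and +2.8 kcal/mol; so a step of no known class is estimated by its electronic reaction energy unchanged, with 2.8 kcal/mol as the margin.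

Narrowed to this class (43 counted steps) the median correction is +4.9 kcal/mol and four in five fall between +4.0 kcal/mol and +5.7 kcal/mol; this step's own correction lies inside that range.

On a further step of the class the estimate of the reaction energy in free energy is its electronic reaction energy plus 4.9 kcal/mol, give or take 0.9 kcal/mol, that range's farthest reach from its median; what the margin covers is the correction's spread, not the error of a reaction energy.

Here the rule by the count of molecules leaves -55.5 kcal/mol as it stands, and the calculation gives -51.0 kcal/mol: a gap of 4.5 kcal/mol, outside that rule's margin of 2.8 kcal/mol.

With the class known, -55.5 kcal/mol plus 4.9 kcal/mol comes to -50.6 kcal/mol, which leaves 0.4 kcal/mol to the computed -51.0 kcal/mol, inside the class's margin of 0.9 kcal/mol; here the class's rule comes nearer. With the geometries unchanged, a better level, ωB97M-V/def2-TZVP, gives this step an electronic reaction energy of -62.7 kcal/mol.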